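`Br[c:6]1o[cH:3][cH:2][cH:9]1.O=C/[CH:4]=[CH:5]/C(F)(F)F`

On seeing the two structures, the forecaster thought of a ring closure in which a four-carbon unit of one molecule meets a two-carbon unit of the other. The forecaster expected both new bonds to be made at one saddle point, though unevenly. It reasoned that the aldehyde group and the trifluoromethyl group should make C5 the electrophilic end of the alkene. It reasoned also that the bromine on C6 should leave the unsubstituted C3 as the better donor of the two ring termini. From this pairing the forecaster expected C3-C5 to be the shorter contact at the saddle point, and it expected C6-C4 to be the longer one. For the height of the climb the forecaster argued that the furan would give up stabilization of its ring, and it thought that the alkene partner would repay only part of that. With one contact advanced and the other distant, the forecaster judged that the saddle point should be central.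

What has to be settled before any of this can be tested? To begin with, the names: partner A is `Br[c:6]1[cH:9][cH:2][cH:3]o1`, which bears C2, C3, C6 and C9, and partner B is `O=C/[CH:4]=[CH:5]/C(F)(F)F`, which bears C4 and C5. As drawn, C6 carries the bromine and sits next to the ring oxygen, as does C3 on the other side. C4 carries the aldehyde group and C5 the trifluoromethyl group. The bonds C6-C4 and C3-C5 are new bonds in the product, and the reacting atoms make up a ring of six at the saddle point, in the exo arrangement, with the aldehyde carbonyl group s-cis to the C4-C5 double bond.

Is the stationary point a true saddle point? The optimised structure has a single imaginary frequency of 422i cm-1, and the path has a single stage.

How long is the contact at the brominated carbon? The geometry shows C6-C4 at 2.46 Å at the transition state. On that distance, the forecast of 2.58 Å for C6-C4 was 0.12 Å too long, which counts as a hit. And the contact at the other terminus? There the calculation finds C3-C5 at 1.92 Å. The forecast of 2.12 Å for C3-C5 was 0.20 Å too long. What do these contacts become? The path ends with C6-C4 at 1.59 Å at the product end of the path and C3-C5 at 1.57 Å.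

A length alone does not say how much bonding there is. A definition is needed: by bond order is meant the Wiberg bond order in the IAO basis, at B3LYP-D3(BJ)/def2-SVP. By that measure, the bond order of C6-C4 at the transition state, 0.25, is smaller than that of C3-C5, 0.53. What of the motion across the saddle point? C3-C5 makes up 75% of the stretching of the two forming bonds in the imaginary mode. The bonds inside the two partners have shifted as well: the analysis has C9-C2 with a bond order of 1.55 at the transition state and C4-C5 with a bond order of 1.34.

How high is the climb? That question needs a convention: what follows is electronic energy at ωB97M-V/def2-TZVP on geometries from B3LYP-D3(BJ)/def2-SVP in the gas phase wherever nothing else is named, with each barrier counted from the separated molecules. Splitting the climb into its parts, one finds 18.8 kcal/mol of electronic energy to distort partner A into its transition-state shape at B3LYP-D3(BJ)/def2-SVP in the gas phase. The other molecule needs 15.7 kcal/mol of electronic energy to distort partner B into its transition-state shape at B3LYP-D3(BJ)/def2-SVP in the gas phase. Against these costs stands an electronic interaction energy of -24.4 kcal/mol between the two distorted partners at the transition state at B3LYP-D3(BJ)/def2-SVP in the gas phase. On the geometry level itself the result is a barrier in electronic energy above the separated molecules at B3LYP-D3(BJ)/def2-SVP in the gas phase that comes to 10.2 kcal/mol. The refined energies yield a barrier in electronic energy above the separated molecules at ωB97M-V/def2-TZVP//B3LYP-D3(BJ)/def2-SVP in the gas phase that comes to 15.6 kcal/mol. As to this height, the blind forecast of 19.5 kcal/mol for the barrier in electronic energy above the separated molecules at ωB97M-V/def2-TZVP//B3LYP-D3(BJ)/def2-SVP in the gas phase was 3.9 kcal/mol too high. Beyond the saddle point lies a -17.5 kcal/mol reaction energy in electronic energy between the separate, relaxed molecules of the two sides at ωB97M-V/def2-TZVP//B3LYP-D3(BJ)/def2-SVP in the gas phase.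

Where along the way does the saddle point lie? Bond by bond, C6-C4 stands at 27% of its change in bond order at the transition state, while C3-C5 stands at 56% of its change in bond order. On average the two forming bonds stand at 42% of their change in bond order. Concerning its position, the blind forecast that the transition state would be central holds: the saddle point is central.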